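Student: Can you walk me through what happens to the bonds in this step, from one end of the path to the other, and how high the climb is?

Tutor: Gladly. Start with the drawing: `COC[C:8]#[C:1][CH2:2][O:6][S@:7](C)=O>>COC[C:8](=[C:1]=[CH2:2])[S@@:7](C)(=O)=[O:6]`. On the left, C2 is a methylene carbon that carries O6, and O6 is bound to the sulfur S7. That sulfur also carries a methyl group and a second oxygen, drawn doubly bonded. On the other side of C2 stands C1, which is triple-bonded to C8, and C8 carries the methoxymethyl group.

On the right, S7 sits directly on C8, and O6 is now a doubly bonded oxygen on S7, so the sulfur holds two such oxygens beside its methyl group. C8, C1 and C2 make up an allene, with C2 as its methylene end. As drawn, from left to right, this step is a [2,3] rearrangement of a propargyl sulfinate to an allenyl sulfone.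

Now compare the two sides. One bond forms, C8-S7, and one breaks, C2-O6. As drawn, C1-C2 rises to a double bond, O6-S7 rises to a double bond, and C8-C1 goes from a triple to a double bond. The atoms involved lie in the chain C8, C1, C2, O6, S7: C8 and S7 are its two ends, and C2 and O6 are neighbours inside it. At the transition state, the reacting atoms form a ring of five atoms.

Before we walk the path, two conventions. Energies are given in electronic energy at B3LYP-D3(BJ)/def2-SVP in the gas phase, unless something else is named, and a barrier is counted from the minimum at the reactant end of the path. Also, by bond order is meant the Wiberg bond order in the IAO basis.

Take the two bonds in question, C8-S7 and C2-O6, near the crest. At 50% of the stretch of the path in which the bonds change the electronic energy at B3LYP-D3(BJ)/def2-SVP in the gas phase is 31.2 kcal/mol above the minimum at the reactant end of the path, with C8-S7 at 1.92 Å (bond order 0.63), C2-O6 at 1.64 Å (0.67).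

How high is the climb from the reactant end? The calculation gives a 31.2 kcal/mol barrier in electronic energy above the minimum at the reactant end of the path at B3LYP-D3(BJ)/def2-SVP in the gas phase. Beside it stands a 24.9 kcal/mol barrier in electronic energy above the minimum at the reactant end of the path at ωB97M-V/def2-TZVP//B3LYP-D3(BJ)/def2-SVP in the gas phase.

Where does the transition state lie on the stretch in which the bonds change? The transition state comes at 51% of the stretch of the path in which the bonds change.

How far have C8-S7 and C2-O6 come there, counted in bond order? The two forming and breaking bonds have made 59% of their change in bond order at the transition state, on average: by that measure (under 40% early, over 60% late) it is central; where it lies on the way, in per cent of the stretch, is another measure.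

Do the two bonds change together or one after the other? Along the path C8-S7 changes before C2-O6. In figures, C8-S7 reaches half of its change at 31% of the stretch of the path in which the bonds change, and C2-O6 reaches half of its change at 59% of that stretch. The path has a single stage.

Now look once more at C2-O6, with C8-S7 beside it, on the far side of the crest. At 76% of the stretch of the path in which the bonds change the electronic energy at B3LYP-D3(BJ)/def2-SVP in the gas phase is 22.4 kcal/mol above the minimum at the reactant end of the path, with C8-S7 at 1.91 Å (bond order 0.66), C2-O6 at 2.15 Å (0.17). The point at 76% of that stretch is not the path's end: its energy stands 22.9 kcal/mol above the minimum at the product end of the path. The calculation gives a -0.5 kcal/mol reaction energy in electronic energy between the minima at the two ends of the path at B3LYP-D3(BJ)/def2-SVP in the gas phase. The def2-SVP basis is too small for the bonds of oxidised sulfur. B3LYP-D3(BJ)/def2-SVP puts this step's reaction energy too high: on the same geometries ωB97M-V/def2-TZVP gives -13.3 kcal/mol.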